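The bonds to make and break in `C=[C:1]=[CH:4][CH:6](C)[C:2](C)(C)[CH3:7]>>C[C:2](C)=[CH2:7].C=[CH:1]/[CH:4]=[CH:6]/C` are these: C1-H7 forms, C7-H7 breaks and C2-C6 breaks. In the same step C2-C7 rises to a double bond, C6-C4 rises to a double bond and C4-C1 drops to a single bond. In the starting material H7 is on the methyl carbon C7. C7 is bonded to C2, which carries two other methyl groups, and C2 is bonded to C6, which carries one methyl group. C6 is bonded to C4, and C4 is double-bonded to C1, the middle carbon of the two adjacent double bonds. One molecule goes in and two come out: one holds C2 and C7, and the other holds C1, C4 and C6. At the saddle point the reacting atoms form a ring of six atoms: C1, C4, C6, C2, C7 and H7.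

What I want to know from this is short. How high is the barrier to this hydrogen transfer and carbon-carbon cleavage? What is the reaction energy between the two ends? How far do those figures differ from one level of theory to the next?

The saddle point and the minima on both sides were optimised at B3LYP-D3(BJ)/def2-SVP in the gas phase, and every other level is a single point on those structures. To keep the bookkeeping straight, the level is B3LYP-D3(BJ)/def2-SVP in the gas phase and the energies are given in electronic energy, unless something else is named; a barrier is counted from the minimum at the reactant end of the path. The step then costs a barrier in electronic energy above the minimum at the reactant end of the path at B3LYP-D3(BJ)/def2-SVP in the gas phase that comes to 50.1 kcal/mol. For the overall change the calculation has a 2.9 kcal/mol reaction energy in electronic energy between the minima at the two ends of the path at B3LYP-D3(BJ)/def2-SVP in the gas phase.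

Now the other levels, one at a time. The single point with the same basis set returns a barrier in electronic energy above the minimum at the reactant end of the path at B3LYP/def2-SVP//B3LYP-D3(BJ)/def2-SVP in the gas phase that comes to 51.1 kcal/mol. Beside that stands a -0.4 kcal/mol reaction energy in electronic energy between the minima at the two ends of the path at B3LYP/def2-SVP//B3LYP-D3(BJ)/def2-SVP in the gas phase.

Two single points remain, and each changes both the functional and the basis set. What does the barrier come to on each of them, and how far does it stand from the figure for the level of the optimisation? The first returns a barrier in electronic energy above the minimum at the reactant end of the path at M06-2X/def2-TZVP//B3LYP-D3(BJ)/def2-SVP in the gas phase that comes to 57.9 kcal/mol. Beside that stands a 5.6 kcal/mol reaction energy in electronic energy between the minima at the two ends of the path at M06-2X/def2-TZVP//B3LYP-D3(BJ)/def2-SVP in the gas phase. Going from B3LYP-D3(BJ)/def2-SVP to M06-2X/def2-TZVP//B3LYP-D3(BJ)/def2-SVP, in electronic energy in the gas phase, raises the barrier, counted from the minimum at the reactant end of the path, by 7.9 kcal/mol.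

The remaining single point returns a barrier in electronic energy above the minimum at the reactant end of the path at ωB97M-V/def2-TZVP//B3LYP-D3(BJ)/def2-SVP in the gas phase that comes to 59.4 kcal/mol. For the overall change it has a 6.1 kcal/mol reaction energy in electronic energy between the minima at the two ends of the path at ωB97M-V/def2-TZVP//B3LYP-D3(BJ)/def2-SVP in the gas phase. Going from B3LYP-D3(BJ)/def2-SVP to ωB97M-V/def2-TZVP//B3LYP-D3(BJ)/def2-SVP, in electronic energy in the gas phase, raises the barrier, counted from the minimum at the reactant end of the path, by 9.3 kcal/mol.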